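Question: how high is the barrier for moving two hydrogens from the carbon-carbon double bond of `[CH2:7]=[CH:8]C` onto the nitrogen-oxygen double bond of `C[N:2]=[O:9]`, and what does the transition state look like?

On seeing the structures, the forecaster thought that turning an alkene into an alkyne would cost a great deal. It reasoned that the second pi bond would be weak and that two strong carbon-hydrogen bonds would be sacrificed. The forecaster judged that the new bonds to oxygen and nitrogen would win back only part of that cost, so the step should be clearly uphill. The forecaster argued that both hydrogens would have to be substantially transferred before the triple bond could pay anything back. From this it expected a late transition state, with both new bonds to hydrogen short and the old carbon-hydrogen bonds stretched. Oxygen was thought to be the better hydrogen acceptor of the two heteroatoms, so O9-H7 should be further developed than N2-H8. The forecaster concluded that the barrier should be that of a group transfer breaking two strong bonds at once, before any compensation could arrive.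

Now the answer from the calculation, starting with the atoms involved. Partner A is `[CH2:7]=[CH:8]C`, which bears H7, H8, C7 and C8, and partner B is `C[N:2]=[O:9]`, which bears N2 and O9. C8 bears the methyl group and H8, and C7 is the terminal carbon bearing H7. N2 bears the other methyl group and is double-bonded to O9. So H8 moves from C8 to N2, and H7 moves from C7 to O9. The bonds N2-H8 and O9-H7 form, C8-H8 and C7-H7 break, N2-O9 drops to a single bond and C8-C7 becomes a triple bond. At the transition state the reacting atoms form a ring of six atoms, running through H8, N2, O9, H7, C7 and C8.

What kind of path connects the two ends? The path has a single stage, and its saddle point carries a single imaginary frequency of 908i cm-1. Two of the four bonds to hydrogen take very unequal parts in that motion: O9-H7 makes up 46% of the stretching of the four forming and breaking bonds in the imaginary mode, and N2-H8 makes up 4% of the stretching of the four forming and breaking bonds in the imaginary mode.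

Next come the energies. The level is M06-2X/def2-TZVP//B3LYP-D3(BJ)/def2-SVP in the gas phase and the energies are given in electronic energy, unless something else is named; a barrier is counted from the complex of the two partners. The step as a whole comes with a reaction energy in electronic energy between the minima at the two ends of the path at M06-2X/def2-TZVP//B3LYP-D3(BJ)/def2-SVP in the gas phase that comes to 8.5 kcal/mol. A first estimate of the climb is a 38.5 kcal/mol barrier in electronic energy above the separated molecules at B3LYP-D3(BJ)/def2-SVP in the gas phase. The figure under the convention just named is a 49.1 kcal/mol barrier in electronic energy above the complex of the two partners at M06-2X/def2-TZVP//B3LYP-D3(BJ)/def2-SVP in the gas phase. The blind forecast of 48.0 kcal/mol for the barrier in electronic energy above the complex of the two partners at M06-2X/def2-TZVP//B3LYP-D3(BJ)/def2-SVP in the gas phase was 1.1 kcal/mol too low, which counts as a hit.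

Which partner pays for reaching that geometry? The electronic distortion energy of partner A at B3LYP-D3(BJ)/def2-SVP in the gas phase, 74.4 kcal/mol, is larger than that of partner B, 8.5 kcal/mol. The two distorted partners then meet with an electronic interaction energy of -44.3 kcal/mol between the two distorted partners at the transition state at B3LYP-D3(BJ)/def2-SVP in the gas phase.

Which pair of frontier orbitals stands closer? The gap from the HOMO of partner A to the LUMO of partner B at B3LYP-D3(BJ)/def2-SVP, 4.7 eV, is smaller than the gap from the HOMO of partner B to the LUMO of partner A at B3LYP-D3(BJ)/def2-SVP, 6.6 eV. For what follows on charge and bonding, the bond orders are of Wiberg's kind, in the IAO basis and the charges are IAO charges, at B3LYP-D3(BJ)/def2-SVP. At the saddle point, partner A has given up 0.31 e of charge at the transition state, and partner B has taken up 0.31 e of charge at the transition state. On partner B, the oxygen shows O9 with a charge of -0.23 e at the reactant end of the path and O9 with a charge of -0.38 e at the transition state. Its neighbour shows N2 with a charge of 0.09 e at the reactant end of the path and N2 with a charge of -0.05 e at the transition state.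

The geometry comes next, one bond at a time. The forming bond to nitrogen shows an N2-H8 distance of 1.02 Å at the product end of the path and an N2-H8 distance of 1.10 Å at the transition state. The forecast of 1.35 Å for N2-H8 was 0.25 Å too long. The forming bond to oxygen shows an O9-H7 distance of 0.98 Å at the product end of the path and an O9-H7 distance of 1.34 Å at the transition state. The forecast of 1.22 Å for O9-H7 was 0.12 Å too short. On the carbon side, the optimised structures show a C8-H8 distance of 1.10 Å at the reactant end of the path and a C7-H7 distance of 1.09 Å. Of the two stretched bonds, C7-H7 at the transition state, 1.26 Å, is shorter than C8-H8, 1.66 Å.

How far has each bond come? For the two bonds to nitrogen and oxygen, the bond order of N2-H8 at the transition state, 0.73, is larger than that of O9-H7, 0.35. For the two bonds to carbon, the bond order of C8-H8 at the transition state, 0.17, is smaller than that of C7-H7, 0.56. The heavy-atom frame carries C8-C7 with a bond order of 2.27 at the transition state and N2-O9 with a bond order of 1.25. On the pair that involves H8, N2-H8 has made 80% of its change in bond order, and C8-H8 has made 82% of its change in bond order. On the pair that involves H7, O9-H7 has made 40% of its change in bond order, and C7-H7 has made 42% of its change in bond order. So the forecast that O9-H7 would be further developed than N2-H8 does not hold. On average the four forming and breaking bonds stand at 61% of their change in bond order. On the look of the transition state, the blind forecast that the transition state would be late holds: the transition state is late.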